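`[Pd+:3]<-1<-2(<-[P:4](c3c([P:2]2(C)C)cccc3)(C)C)([c:1]2c3c([NH2:5])ncnc3n(c2Br)[C@@H]2[C@@H]([C@@H]([C@@H](CO)O2)O)O)<-[CH2:6]=[CH:8]1C([O:7]C)=O`

The organic partner is a furanose nucleoside whose pyrrolopyrimidine core is bonded to palladium Pd3 at the ring carbon C1, with a bromine on the adjacent ring carbon and an amino group on the pyrimidine ring. Also on Pd3 is methyl acrylate, held through C6 and C8, with the ester on C8. The step reads: `[Pd+:3]<-1<-2(<-[P:4](c3c([P:2]2(C)C)cccc3)(C)C)([c:1]2c3c([NH2:5])ncnc3n(c2Br)[C@@H]2[C@@H]([C@@H]([C@@H](CO)O2)O)O)<-[CH2:6]=[CH:8]1C([O:7]C)=O>>[Pd+:3]<-12(<-[P:2](C)(C)c3ccccc3[P:4]1(C)C)<-[c:1]1([CH2:6][C@H:8]2C(=O)[O:7]C)c(n(c2ncnc([NH2:5])c12)[C@H]1O[C@H](CO)[C@H]([C@H]1O)O)Br`. What happens here is the shift of an aryl carbon from cationic palladium to a bound alkene. Arrows in the drawing mark ligand atoms that lend electrons to the metal, and arrows from neighbouring carbons stand together for one side-on hold. OrbMol v2 (a neural network potential) provided energies and structures. The ligands on Pd3 at the start include bis(dimethylphosphino)benzene, bonded through P2 and P4. In the drawing C1-C6 forms while Pd3-C6 breaks, C8-C6 drops from a double to a single bond, Pd3-C8 becomes a full single bond and Pd3-C1 loosens. C1 stays on Pd3 at the end in a looser hold, drawn as an arrow. On Pd3, C1 lies opposite P2 at the start and C8 opposite P4 at the end; rearranged forms were not examined. At the start the alkene already lies in the plane of the other ligands, and the cost of turning it from an upright form is not counted.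

The forecaster saw the drawing, the kind of step, the method and a note on the starting form, but no number. The forecaster judged that the cationic metal, held by a tight, strongly donating diphosphine chelate, left the alkene electron-poor and well activated, and it reasoned that the alkene, already in the coordination plane, needed only a small tilt to bring C6 to C1. It expected C1, part of an electron-rich pyrrole ring, to migrate readily, its π system supporting the metal during a three-centred slide. It reasoned that the bromine and the sugar-bearing ring nitrogen held the ring upright, which suited migration but added some crowding. It judged that the ester directed the new bond to the unsubstituted end, C6, and left the metal on C8, where the ester stabilised the developing metal-carbon bond. It expected a modest barrier, lower than for a neutral system. It reasoned that trading a metal-alkene hold and an aryl-metal bond for a carbon-carbon bond and an alkyl-metal bond released energy, with C1 staying side-on to the metal and recovering part of the lost bonding. It placed the saddle point early to central, with Pd3-C1 stretching only a little as the metal retained contact.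

OrbMol v2 imitates ωB97M-V/def2-TZVPD; a small network taught at this level on similar steps corrected its electronic energies. The system carries one positive charge in all, with no counterion. The electronic energies hold no zero-point energy. Counting starts at the starting form, with gas-phase electronic energy. The calculation gives a saddle point 3.6 kcal/mol above the start. The barrier comes from a single starting conformer. The guess for the barrier, 14.0 kcal/mol, turned out 10.4 kcal/mol too high. The step ends 22.0 kcal/mol below its start, and that leaves 25.6 kcal/mol for the reverse step. The guess of -11.0 kcal/mol for end minus start turned out 11.0 kcal/mol too high.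

At the saddle point C1-C6 is 2.10 Å; it is 2.62 Å before the step and 1.52 Å after the step. On C1-C6 at the saddle the forecaster gave 2.03 Å, which is 0.07 Å too short. Before the step Pd3-C1 is 2.05 Å, at the saddle point 2.08 Å. The guess of 2.15 Å for Pd3-C1 at the transition state proved 0.07 Å too long. Pd3-C6 goes from 2.36 Å before the step to 2.42 Å at the saddle point and to 2.71 Å after the step. At the transition state Pd3-C8 is 2.17 Å, after the step 2.10 Å. C8-C6 is 1.36 Å before the step, 1.41 Å at the transition state and 1.53 Å after the step. Before the step Pd3-P2 is 2.35 Å, at the transition state 2.30 Å, after the step 2.24 Å, and Pd3-P4 goes from 2.26 Å through 2.27 Å at the transition state to 2.34 Å. H5 sits on the amino nitrogen and O7 is the ester oxygen carrying the methyl group. The contact H5···O7 passes from 2.3 Å through 2.1 Å at the transition state to 2.0 Å. The remaining steps of the cycle were not calculated.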